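`COC(=O)c1ccc([N:7]([SiH3:3])[C:9](C)=[O:4])cc1`

Si3-O4 has to be made and Si3-N7 has to be broken in `COC(=O)c1ccc([N:7]([SiH3:3])[C:9](C)=[O:4])cc1>>COC(=O)c1ccc(/[N:7]=[C:9](\C)[O:4][SiH3:3])cc1`. As drawn, from left to right, this step is a 1,3-shift of a silyl group from nitrogen to oxygen.

What is the molecule on the reactant side? It is an acetamide with a fully substituted nitrogen. N7 has three neighbours: Si3 of the silyl group, the acetyl carbon C9, and a carbon of a benzene ring. That ring carries a methyl ester para to N7.

What is the molecule on the product side? It is a silyl imidate and an isomer of the reactant. N7 has two neighbours here, the ring carbon and C9. O4 also has two, C9 and Si3.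

What do the atoms between the two silicon partners do? In the reactant, O4 is a carbonyl oxygen, bonded to C9 alone, and N7 and O4 are both attached to C9, which links them in a chain of three atoms. As drawn, N7-C9 rises to a double bond and C9-O4 drops to a single bond.

What else stands at the reacting atoms? Si3 bears three hydrogens, and its one remaining bond on each side goes to a heteroatom: N7 in the reactant, O4 in the product. C9 bears a methyl group, which gives it three neighbours on each side of the arrow. N7 bears the aryl ring, whose para ester lies three ring bonds away from the ipso carbon.

Electronic energies in the gas phase are used throughout; a reaction energy is the difference between the reactant and the product, each at its lowest located minimum; one set of geometries, optimised at B3LYP-D3(BJ)/def2-SVP, serves both levels. This step's reaction energy is -0.2 kcal/mol at B3LYP/def2-SVP and 1.9 kcal/mol at B3LYP-D3(BJ)/def2-SVP: a shift of +2.1 kcal/mol; the two levels give the reaction energy opposite signs. In this class, with 198 steps counted, the median shift is +1.9 kcal/mol and eight of ten fall between +1.0 kcal/mol and +3.6 kcal/mol; among those counted, this step lies inside that span. For a further step in this class, add 1.9 kcal/mol to the value at B3LYP/def2-SVP, and the result estimates its reaction energy at B3LYP-D3(BJ)/def2-SVP; the margin is 1.7 kcal/mol, as far as that span reaches from the median; what the margin covers is the shift's spread among the counted steps, not the error of either level. On this step: -0.2 kcal/mol plus 1.9 kcal/mol gives 1.7 kcal/mol; the calculation at B3LYP-D3(BJ)/def2-SVP has 1.9 kcal/mol, a gap of 0.2 kcal/mol, inside the margin.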